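Question: what is "the barrier" of the step `O=[C:6]=[C:7](Cl)Cl.CC[C:2]#[C:3][Si](C)(C)C>>CC[C:2]1=[C:3]([Si](C)(C)C)[C:7](Cl)(Cl)[C:6]1=O`, and which numbers can one saddle point carry under that name?

C7-C3 and C6-C2 are the new bonds. C7 is the ketene carbon that carries the two chlorines, and C3 is the alkyne carbon that carries the trimethylsilyl group. C6 is the carbonyl carbon, and C2 is the alkyne carbon that carries the ethyl group. C7-C6 drops to a single bond, and C2-C3, drawn triple in the alkyne, drops to a double bond. The drawn product holds a four-membered ring, with the carbonyl group and the two chlorines on neighbouring ring carbons. As drawn, from left to right, this step is a [2+2] cycloaddition of a ketene with an alkyne to a cyclobutenone.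

How high is the saddle point between the two molecules and that ring? What becomes of that height when the kind of energy changes, and what when the level of theory changes?

The setting, unless another is named: electronic energy, ωB97M-V/def2-TZVP//B3LYP-D3(BJ)/def2-SVP, the gas phase, with a barrier measured from the separated molecules. On that footing the calculation finds a barrier of 10.0 kcal/mol at ωB97M-V/def2-TZVP//B3LYP-D3(BJ)/def2-SVP in the gas phase, in electronic energy, above the separated molecules.

The kind of energy is the first thing to vary. Zero-point energy comes in here, and the same saddle point carries a barrier of 10.6 kcal/mol at ωB97M-V/def2-TZVP//B3LYP-D3(BJ)/def2-SVP in the gas phase, in electronic energy with zero-point energy, above the separated molecules. Enthalpy is the next kind, and the step now shows a barrier of 10.2 kcal/mol at ωB97M-V/def2-TZVP//B3LYP-D3(BJ)/def2-SVP in the gas phase, in enthalpy, above the separated molecules.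

The next kind is the height that enters the rate expression of transition-state theory, with all thermal motion at a given temperature and standard state counted in.

The plain harmonic treatment gives a barrier of 24.6 kcal/mol at ωB97M-V/def2-TZVP//B3LYP-D3(BJ)/def2-SVP in the gas phase, in free energy (harmonic, 1 atm), above the separated molecules. Seen as a shift, going from electronic energy to free energy (harmonic, 1 atm) at B3LYP-D3(BJ)/def2-SVP in the gas phase raises the barrier, counted from the separated molecules, by 14.6 kcal/mol. With the low modes treated after Grimme, the step arrives at a barrier of 25.0 kcal/mol at ωB97M-V/def2-TZVP//B3LYP-D3(BJ)/def2-SVP in the gas phase, in free energy (low modes after Grimme, 1 atm), above the separated molecules. The standard state is the last choice of this kind. The harmonic free energy on the molar scale comes to a barrier of 22.7 kcal/mol at ωB97M-V/def2-TZVP//B3LYP-D3(BJ)/def2-SVP in the gas phase, in free energy (harmonic, 1 M), above the separated molecules. With low modes after Grimme, the same scale yields a barrier of 23.1 kcal/mol at ωB97M-V/def2-TZVP//B3LYP-D3(BJ)/def2-SVP in the gas phase, in free energy (low modes after Grimme, 1 M), above the separated molecules.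

The level of theory is the second thing to vary.

Keeping the structures of the saddle point and of the minima on both sides as B3LYP-D3(BJ)/def2-SVP gave them, the barrier in electronic energy above the separated molecules in the gas phase is 3.0 kcal/mol at B3LYP-D3(BJ)/def2-SVP, 7.3 kcal/mol at B3LYP-D3(BJ)/def2-TZVP, 7.4 kcal/mol at M06-2X/6-311+G(d,p), 8.6 kcal/mol at ωB97X-D/6-311+G(d,p) and 10.0 kcal/mol at ωB97M-V/def2-TZVP. Each of these levels can also be read as a shift. In the first such comparison, with B3LYP-D3(BJ)/def2-SVP as the reference, B3LYP-D3(BJ)/def2-TZVP//B3LYP-D3(BJ)/def2-SVP gives a barrier, counted from the separated molecules, that is 4.3 kcal/mol higher, in electronic energy in the gas phase. In the next, with B3LYP-D3(BJ)/def2-SVP as the reference, M06-2X/6-311+G(d,p)//B3LYP-D3(BJ)/def2-SVP gives a barrier, counted from the separated molecules, that is 4.4 kcal/mol higher, in electronic energy in the gas phase. And in the last, with B3LYP-D3(BJ)/def2-SVP as the reference, ωB97X-D/6-311+G(d,p)//B3LYP-D3(BJ)/def2-SVP gives a barrier, counted from the separated molecules, that is 5.6 kcal/mol higher, in electronic energy in the gas phase.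

The path ends at the cyclobutenone `CCC1=C([Si](C)(C)C)C(Cl)(Cl)C1=O`. The step has a reaction energy of -45.4 kcal/mol at B3LYP-D3(BJ)/def2-SVP in the gas phase, in electronic energy, between the minima at the two ends of the path. It also has a reaction energy of -44.8 kcal/mol at ωB97M-V/def2-TZVP//B3LYP-D3(BJ)/def2-SVP in the gas phase, in electronic energy, between the minima at the two ends of the path.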